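Start at the reactant end of the path, where the two molecules stand as drawn: the azide `N#CCN=[N+]=[N-]` and the alkyne `C#CCCCC`. Written with labels on the reacting atoms, the step is `N#CC[N:1]=[N+:3]=[N-:8].CCCC[C:7]#[CH:9]>>CCCC[c:7]1[n:1](CC#N)[n:3][n:8][cH:9]1`. The step drawn here, read from left to right, is a 1,3-dipolar cycloaddition of an azide to an alkyne.

The azide is a chain of three nitrogen atoms, N1, N3 and N8. N1 carries the cyanomethyl group, a methylene with a cyano group on it. N3 in the middle has the formal plus charge, and N8 at the free end has the formal minus charge. The alkyne is a plain terminal one: C7 bears the butyl chain and C9 bears a single hydrogen, with a triple bond between them. The cyano group and the butyl chain come through the drawing unchanged.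

On the product side I count a five-membered ring, made of N1, N3, N8, C9 and C7 in that order around the ring. Two bonds form to close it: N1-C7 and N8-C9. Each new bond joins an end of the azide chain to a carbon of the alkyne. N3 sits in the ring between N1 and N8. C7-C9 is now a ring bond, with the butyl chain on C7 and the hydrogen on C9. The cyanomethyl group stays on N1, so the two side groups stand on neighbouring ring atoms, N1 and C7. No atom leaves: the product holds every atom of both molecules.

To put numbers on this, unless something else is named, barriers are counted from the complex of the two partners and given in electronic energy, in the gas phase, at B3LYP-D3(BJ)/def2-SVP. For the bonds, by bond order is meant the Wiberg bond order in the IAO basis, by charge the IAO charge.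

The atoms to watch are the two pairs that end up bonded, N1 with C7 and N8 with C9. In the calculation, at 3% of the stretch of the path in which the bonds change, the electronic energy at B3LYP-D3(BJ)/def2-SVP in the gas phase is 12.1 kcal/mol above the complex of the two partners, with N1-C7 at 2.52 Å (bond order 0.07), N8-C9 at 2.44 Å (0.09).

The path has a single stage. Where on that path does the transition state lie? The transition state comes at 29% of the stretch of the path in which the bonds change. The two forming bonds have made 22% of their change in bond order at the transition state, on average: by that measure (under 40% early, over 60% late) it is early; where it lies on the way, in per cent of the stretch, is another measure.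

How high is the barrier there? The calculation gives a barrier that comes to 17.9 kcal/mol in electronic energy above the complex of the two partners at B3LYP-D3(BJ)/def2-SVP in the gas phase. Beside it stands a barrier that comes to 22.8 kcal/mol in electronic energy above the complex of the two partners at ωB97M-V/def2-TZVP//B3LYP-D3(BJ)/def2-SVP in the gas phase.

What do N1-C7 and N8-C9 look like on the product side of the barrier? At 76% of the stretch of the path in which the bonds change, the electronic energy at B3LYP-D3(BJ)/def2-SVP in the gas phase is 23.6 kcal/mol below the complex of the two partners, with N1-C7 at 1.80 Å (bond order 0.85), N8-C9 at 1.48 Å (1.11). The point at 76% of that stretch is not the path's end: its energy stands 45.4 kcal/mol above the minimum at the product end of the path. The step has a reaction energy that comes to -69.0 kcal/mol in electronic energy between the minima at the two ends of the path at B3LYP-D3(BJ)/def2-SVP in the gas phase.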